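Take the reaction as drawn: `C[C:10](=[O:3])[C:9](c1ccncc1)=[C:4]=[O:5].FC(F)(F)[CH:2]=[O:6]>>C[C:10]1=[C:9](c2ccncc2)[C:4](=[O:5])[O:6][C@H:2](C(F)(F)F)[O:3]1`. On the left, C9 carries a pyridine ring and stands between two carbons: C10, which holds a methyl group and the ketone oxygen O3, and the ketene carbon C4, which holds O5. In the partner, the aldehyde carbon C2 carries a trifluoromethyl group and a hydrogen, and O6 is its oxygen.

The step drawn here, read from left to right, is a [4+2] cycloaddition of an alpha-oxoketene with a carbonyl compound to a 1,3-dioxin-4-one.

Two bonds form, O3-C2 and C4-O6. O3-C10, C9-C4 and C2-O6 each drop to a single bond, and C10-C9 rises to a double bond. The product is drawn with a six-membered ring.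

The forecaster reasoned that C4 would be strongly electrophilic and that the trifluoromethyl group would make C2 very electrophilic. It expected O3 to act as the nucleophile toward C2 and O6 to be a reasonable one toward C4. The forecaster argued that the ketene would give up a high-energy cumulated double bond and that the product would gain a strong ester carbonyl. Those features should make the climb easy and the overall step strongly favourable.

Now for the figures a chemist planning this reaction would ask about. For everything that comes next, energies are given in electronic energy at ωB97M-V/def2-TZVP//B3LYP-D3(BJ)/def2-SVP in the gas phase, unless something else is named, and a barrier is counted from the separated molecules. The calculation arrives at a 4.3 kcal/mol barrier in electronic energy above the separated molecules at ωB97M-V/def2-TZVP//B3LYP-D3(BJ)/def2-SVP in the gas phase. On the height of this saddle point, the blind forecast of 10.0 kcal/mol for the barrier in electronic energy above the separated molecules at ωB97M-V/def2-TZVP//B3LYP-D3(BJ)/def2-SVP in the gas phase came out 5.7 kcal/mol too high.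

That figure is only the bare start of the list. With zero-point energy included, the step shows a 5.6 kcal/mol barrier in electronic energy with zero-point energy above the separated molecules at ωB97M-V/def2-TZVP//B3LYP-D3(BJ)/def2-SVP in the gas phase. Enthalpy comes in as a 5.1 kcal/mol barrier in enthalpy above the separated molecules at ωB97M-V/def2-TZVP//B3LYP-D3(BJ)/def2-SVP in the gas phase.

The free energy of activation is the difference in free energy between the transition state and the separated starting molecules, the quantity that enters a rate expression. For this step the value is an 18.8 kcal/mol barrier in free energy (harmonic, 1 atm) above the separated molecules at ωB97M-V/def2-TZVP//B3LYP-D3(BJ)/def2-SVP in the gas phase. Treating the low modes by Grimme's method gives a 19.8 kcal/mol barrier in free energy (low modes after Grimme, 1 atm) above the separated molecules at ωB97M-V/def2-TZVP//B3LYP-D3(BJ)/def2-SVP in the gas phase. Changing the standard state leaves two further values, a 16.9 kcal/mol barrier in free energy (harmonic, 1 M) above the separated molecules at ωB97M-V/def2-TZVP//B3LYP-D3(BJ)/def2-SVP in the gas phase and a 17.9 kcal/mol barrier in free energy (low modes after Grimme, 1 M) above the separated molecules at ωB97M-V/def2-TZVP//B3LYP-D3(BJ)/def2-SVP in the gas phase.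

Where does the step lead? The path ends with a reaction energy of -29.3 kcal/mol in electronic energy between the minima at the two ends of the path at ωB97M-V/def2-TZVP//B3LYP-D3(BJ)/def2-SVP in the gas phase. The same path also carries a reaction energy of -28.2 kcal/mol in electronic energy between the minima at the two ends of the path at B3LYP-D3(BJ)/def2-SVP in the gas phase. The step also has a reaction energy of -35.8 kcal/mol in electronic energy between the separate, relaxed molecules of the two sides at ωB97M-V/def2-TZVP//B3LYP-D3(BJ)/def2-SVP in the gas phase. The blind forecast of -30.0 kcal/mol for the reaction energy in electronic energy between the separate, relaxed molecules of the two sides at ωB97M-V/def2-TZVP//B3LYP-D3(BJ)/def2-SVP in the gas phase came out 5.8 kcal/mol too high.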